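The forecaster saw the drawing and nothing that came out of the calculation: no energy, no length, no charge. It saw which bonds change, and it was told the level and the medium. The step as drawn is `C1CC1[C:8]([CH:2]=[CH2:7])=[CH2:6].N#C[C:1](C#N)=[CH2:9]>>N#C[C:1]1(C#N)[CH2:7][CH:2]=[C:8](C2CC2)[CH2:6][CH2:9]1`. The step drawn here, read from left to right, is a Diels-Alder reaction. Partner A is `[CH2:7]=[CH:2][C:8](=[CH2:6])C1CC1`, which bears C2, C6, C7 and C8, and partner B is `[CH2:9]=[C:1](C#N)C#N`, which bears C1 and C9.

Start with what the drawing alone offers. Partner A is a chain of four carbons, C7, C2, C8 and C6, with double bonds at both ends of the chain. C7 and C6 are its two methylene ends. C8 carries the cyclopropyl ring, and that ring comes through the step untouched as drawn. Partner B has a double bond between C1 and C9. C1 carries both cyano groups, and C9 is a bare methylene end. Two bonds form, C7-C1 and C6-C9, and these close a ring of six carbons: C1, C7, C2, C8, C6 and C9. Inside that ring, C2-C8 rises to a double bond, while C7-C2, C8-C6 and C1-C9 each drop to a single bond. The cyano groups end up side by side on C1, and the cyclopropyl ring ends up on the new double bond at C8.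

From there the forecaster built its case. The forecaster reasoned that the cyclopropyl group on C8 would act as a mild electron donor. The forecaster argued that the two cyano groups would pull electron density out of partner B. It reasoned that this pairing would bring the frontier orbitals of the partners closer in energy. The barrier should therefore be well below that of an unactivated pair, though it should still be a real barrier. The forecaster expected C9 to be the place where the most nucleophilic end of partner A would attach first. It expected C6-C9 to be well on its way at the transition state. It expected C7-C1 to trail far behind because C1 would carry the negative charge that the cyano groups could stabilise. The forecaster concluded that the transition state would be early, with the long bond barely begun.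

Now to the calculation, with one note on its terms: here the level is ωB97M-V/def2-TZVP//B3LYP-D3(BJ)/def2-SVP in the gas phase, energies are told in electronic energy and a barrier is measured from the separated molecules, save where something else is named. The step as a whole comes with a -49.4 kcal/mol reaction energy in electronic energy between the separate, relaxed molecules of the two sides at ωB97M-V/def2-TZVP//B3LYP-D3(BJ)/def2-SVP in the gas phase. The height of the pass is the next question. With the saddle point and the minima on both sides kept as optimised at B3LYP-D3(BJ)/def2-SVP, the barrier in electronic energy above the separated molecules in the gas phase comes to 10.4 kcal/mol at B3LYP/6-31G(d), 8.0 kcal/mol at M06-2X/def2-TZVP, 2.0 kcal/mol at PBE0-D3(BJ)/def2-TZVP and 9.6 kcal/mol at ωB97M-V/def2-TZVP. The blind forecast of 11.5 kcal/mol for the barrier in electronic energy above the separated molecules at ωB97M-V/def2-TZVP//B3LYP-D3(BJ)/def2-SVP in the gas phase was 1.9 kcal/mol too high, which counts as a hit.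

What does the pass cost the two molecules? Bending them out of shape is one part of the bill: the electronic distortion energy of partner A at B3LYP-D3(BJ)/def2-SVP in the gas phase, 14.1 kcal/mol, is larger than that of partner B, 10.2 kcal/mol. Against that bill stands an electronic interaction energy of -22.4 kcal/mol between the two distorted partners at the transition state at B3LYP-D3(BJ)/def2-SVP in the gas phase.

Next come the two new bonds in the optimised saddle point, taken one at a time. The structure has C7-C1 at 2.83 Å at the transition state. The forecast of 2.75 Å for C7-C1 was 0.08 Å too short, which counts as a hit. Across the ring it has C6-C9 at 1.99 Å. The forecast of 2.10 Å for C6-C9 was 0.11 Å too long, which counts as a hit. The finished bonds come out as C7-C1 at 1.56 Å at the product end of the path and C6-C9 at 1.53 Å.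

Lengths are one way to read a structure, and electron counts are another. By bond order is meant the Wiberg bond order in the IAO basis, by charge the IAO charge, at B3LYP-D3(BJ)/def2-SVP. Electrons move between the molecules on the way up: partner A has given up 0.29 e of charge at the transition state, and partner B has taken up 0.29 e of charge at the transition state. The new bonds show C7-C1 with a bond order of 0.12 at the transition state and C6-C9 with a bond order of 0.50. Around the old framework of partner A one finds C2-C8 with a bond order of 1.23, C7-C2 with a bond order of 1.71 and C8-C6 with a bond order of 1.39. The old double bond of partner B shows C1-C9 with a bond order of 1.35.

How far have the new bonds come? C7-C1 stands at 12% of its change in bond order, and C6-C9 stands at 48% of its change in bond order. The two forming bonds have made 30% of their change in bond order on average. Where on the path, then, does this saddle point stand? The blind forecast that the transition state would be early holds: this is an early transition state.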